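`c1cncc([C@H:2]2[N:6]=[CH:7][CH2:9]2)c1`

One group sits on the reacting atoms here, and you can read it off the drawing: a pyridine ring, joined through a carbon meta to its ring nitrogen, on C2 of the reactant in `c1cncc([C@H:2]2[N:6]=[CH:7][CH2:9]2)c1>>c1cncc(/[CH:2]=[N:6]/[CH:7]=[CH2:9])c1`. The step drawn here, read from left to right, is a four-electron ring opening of a 1-azetine.

What do you see in the reactant? A four-membered ring of three carbons and one nitrogen. Take its atoms in turn. C2 carries the pyridine ring and one hydrogen, and it is a stereocentre as drawn. N6 is bonded to C2 and carries no hydrogen. C7 carries one hydrogen and is joined to N6 by the only double bond of the four-membered ring. C9 is a methylene carbon, bonded to both C7 and C2.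

Which bonds change? Four of them, all inside that ring, and the pyridine ring keeps every bond it has, along with its link to C2. C9-C2 breaks. C7-N6 drops to a single bond. N6-C2 rises to a double bond. C9-C7 rises to a double bond. Does any new sigma bond appear between atoms that were apart in the reactant? None does: the same atoms stay linked, minus one link.

What is new in the product? It is an open chain. C2 is now an imine carbon, with its pyridine ring and its hydrogen, and the stereocentre is gone. The imine is drawn E. N6 bears a vinyl group, and C9 is its methylene end.

Barriers from the reactant at its lowest located minimum, in electronic energy, in the gas phase, on geometries optimised at B3LYP-D3(BJ)/def2-SVP. At B3LYP-D3(BJ)/def2-SVP this step's barrier is 26.2 kcal/mol, at B3LYP-D3(BJ)/def2-TZVP 24.7 kcal/mol: a move by -1.5 kcal/mol. That move has a median of -1.3 kcal/mol in its class (328 steps computed alike) and runs from -1.7 kcal/mol to -0.7 kcal/mol in eight of ten: this step lies inside that span. The barrier at B3LYP-D3(BJ)/def2-SVP with the class's median added came within 0.6 kcal/mol of the barrier at B3LYP-D3(BJ)/def2-TZVP in eight of ten or more of these steps: allow for as much on a next step of the class. For this step too the sum came within the allowance: 24.9 kcal/mol, 0.2 kcal/mol from its barrier at B3LYP-D3(BJ)/def2-TZVP.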